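Take the step as drawn: `CC[C:5]1=[CH:4][CH:6]=[CH:1]C1.COC(=O)C[CH:2]=[O:9]>>CC[C@:5]12C[C@H:1]([CH:6]=[CH:4]1)[O:9][C@@H:2]2CC(=O)OC`. What sits on the atoms that must react? C5 carries the ethyl group and C1 carries a hydrogen, and the ring methylene links these two carbons. C4 and C6 stand between them, each with a hydrogen. In the other molecule, C2 is an aldehyde carbon with a hydrogen and a methylene, and that methylene leads on to the ester group. O9 is bonded to C2 alone.

Which bonds have to change? Two bonds form, C5-C2 and C1-O9. C2-O9 drops to a single bond, C5-C4 drops to a single bond, C6-C1 drops to a single bond, and C4-C6 rises to a double bond. The step drawn here, read from left to right, is a hetero-Diels-Alder reaction of a diene with a heterodienophile. At the saddle point the reacting atoms form a ring of six atoms, and the shape is endo.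

A barrier always belongs to some level, so what has to be known is where this structure was found. The saddle point and the minima on both sides were optimised at B3LYP-D3(BJ)/def2-SVP, in the gas phase, and every other level here is a single point on those geometries. How far does the barrier differ from one level to the next? What follows is electronic energy at B3LYP-D3(BJ)/def2-SVP in the gas phase, with each barrier counted from the separated molecules, wherever nothing else is named.

Two of the single points exchange the basis set of the geometry's level. What does the first exchange do? From B3LYP-D3(BJ)/def2-SVP to B3LYP-D3(BJ)/6-31G(d)//B3LYP-D3(BJ)/def2-SVP the barrier, counted from the separated molecules, falls by 1.2 kcal/mol; both barriers are in electronic energy in the gas phase. And the second? From B3LYP-D3(BJ)/def2-SVP to B3LYP-D3(BJ)/def2-TZVP//B3LYP-D3(BJ)/def2-SVP the barrier, counted from the separated molecules, rises by 4.8 kcal/mol; both barriers are in electronic energy in the gas phase. The remaining single points use M06-2X/6-31G(d) and M06-2X/6-311+G(d,p). What happens at the first of these? From B3LYP-D3(BJ)/def2-SVP to M06-2X/6-31G(d)//B3LYP-D3(BJ)/def2-SVP the barrier, counted from the separated molecules, moves by 0.4 kcal/mol: the two values count as about the same; both barriers are in electronic energy in the gas phase. And at the second? From B3LYP-D3(BJ)/def2-SVP to M06-2X/6-311+G(d,p)//B3LYP-D3(BJ)/def2-SVP the barrier, counted from the separated molecules, rises by 3.1 kcal/mol; both barriers are in electronic energy in the gas phase.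

A shift still leaves open where each barrier stands. What are the barriers themselves? The starting value is a barrier that comes to 13.2 kcal/mol in electronic energy above the separated molecules at B3LYP-D3(BJ)/def2-SVP in the gas phase. In the same order of levels, the calculation next has a barrier that comes to 12.0 kcal/mol in electronic energy above the separated molecules at B3LYP-D3(BJ)/6-31G(d)//B3LYP-D3(BJ)/def2-SVP in the gas phase. Then comes a barrier that comes to 18.0 kcal/mol in electronic energy above the separated molecules at B3LYP-D3(BJ)/def2-TZVP//B3LYP-D3(BJ)/def2-SVP in the gas phase. The third single point yields a barrier that comes to 13.6 kcal/mol in electronic energy above the separated molecules at M06-2X/6-31G(d)//B3LYP-D3(BJ)/def2-SVP in the gas phase. The last one yields a barrier that comes to 16.3 kcal/mol in electronic energy above the separated molecules at M06-2X/6-311+G(d,p)//B3LYP-D3(BJ)/def2-SVP in the gas phase.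

What remains to be asked is the energy of the whole step, from the two molecules to the bridged product. The geometry's own level yields a reaction energy that comes to -11.8 kcal/mol in electronic energy between the separate, relaxed molecules of the two sides at B3LYP-D3(BJ)/def2-SVP in the gas phase. Next stands a reaction energy that comes to -12.5 kcal/mol in electronic energy between the separate, relaxed molecules of the two sides at B3LYP-D3(BJ)/6-31G(d)//B3LYP-D3(BJ)/def2-SVP in the gas phase. Then comes a reaction energy that comes to -4.6 kcal/mol in electronic energy between the separate, relaxed molecules of the two sides at B3LYP-D3(BJ)/def2-TZVP//B3LYP-D3(BJ)/def2-SVP in the gas phase. The third single point yields a reaction energy that comes to -18.3 kcal/mol in electronic energy between the separate, relaxed molecules of the two sides at M06-2X/6-31G(d)//B3LYP-D3(BJ)/def2-SVP in the gas phase. The last one yields a reaction energy that comes to -13.8 kcal/mol in electronic energy between the separate, relaxed molecules of the two sides at M06-2X/6-311+G(d,p)//B3LYP-D3(BJ)/def2-SVP in the gas phase.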